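Look at the bonds to be made and broken in `O=[C:3]1[NH:4][C@H:5](O)[CH2:8]1>>O[CH:5]=[CH2:8].O=[C:3]=[NH:4]`, and name them by their labels: C8-C3, C5-N4, C5-C8 and N4-C3. The steps of its class are taken from two public data sets and computed anew: those in which the same pattern of bonds between the same elements forms, breaks and changes in order.

What is the reactant? It is `O=[C:3]1[CH2:8][C@@H:5](O)[NH:4]1`, a ring of four atoms, with C3, N4, C5 and C8 in that sequence around it and C8 joined back to C3. C3 is a carbonyl carbon, so the ring holds an amide link between C3 and N4, and N4 bears one hydrogen. What sits at C5? A hydroxyl group and one hydrogen, and as drawn C5 is a stereocentre. C8 is a methylene carbon with its two hydrogens. You will find no carbon substituent anywhere: beyond the ring there are only the hydrogens, the carbonyl oxygen and the hydroxyl group.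

Now the change. C8-C3 breaks and C5-N4 breaks in the same step, and you can see on the drawing that these are opposite bonds of the ring. Which atoms stay joined? C5 stays on C8, and N4 stays on C3, so one molecule becomes two. At the saddle point the reacting atoms C3, N4, C5 and C8 form a ring of four atoms. Does any hydrogen change its atom? No: each stays on the atom that bore it.

And what is new in the products? C5-C8 rises to a double bond, which gives vinyl alcohol, `[CH2:8]=[CH:5]O`, with the hydroxyl group on C5. N4-C3 rises to a double bond, which gives isocyanic acid, `[NH:4]=[C:3]=O`, with the oxygen on C3 and the hydrogen on N4.

Both barriers are electronic energies in the gas phase, counted from the minimum at the reactant end of the path, on geometries from B3LYP-D3(BJ)/def2-SVP. This step's barrier is 45.2 kcal/mol at M06-2X/def2-TZVP and 45.0 kcal/mol at ωB97M-V/def2-TZVP: it moves by -0.2 kcal/mol. In its class, 85 steps computed alike, the same change comes to +0.6 kcal/mol in the median and to between -0.3 kcal/mol and +1.7 kcal/mol in eight of ten: this step lies inside that span. For a next step of this class computed alike: add the class's median to the barrier at M06-2X/def2-TZVP and allow for 1.1 kcal/mol: in eight of ten or more of these steps the sum lay that near the barrier at ωB97M-V/def2-TZVP. For this step too the sum came within the allowance: 45.8 kcal/mol, 0.8 kcal/mol from its barrier at ωB97M-V/def2-TZVP; without the median added the miss is 0.2 kcal/mol; this step is one of the 85 steps counted.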